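I start with the ring in which the bonds change, and I write the step down to see it: `C/[N+:6]([O-:7])=[CH:5]/c1cccc(Cl)c1.C[C:4]#[C:2]C(F)F>>C[N:6]1[O:7][C:4](C)=[C:2](C(F)F)[C@@H:5]1c1cccc(Cl)c1`. At the saddle point the reacting atoms form a ring of five atoms: C5, N6, O7, C4 and C2. The step drawn here, read from left to right, is a 1,3-dipolar cycloaddition of a nitrone to an alkyne.

Now I read the partners atom by atom. In the first molecule, N6 carries a methyl group and the positive charge, O7 carries the negative charge, and C5 bears the chlorophenyl ring. In the second, C4 bears a methyl group and C2 bears a difluoromethyl group. Two bonds form: C5-C2 and O7-C4. C5-N6 drops to a single bond. C2-C4 is drawn triple on the left and double on the right.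

That settles the bonds. I turn to the energies. The saddle point and the minima on both sides were optimised at B3LYP-D3(BJ)/def2-SVP, and every other level here is a single point on those geometries. How high is the barrier at the geometry's own level? What does each of the other levels give for this one saddle point? And what reaction energy comes with each?

The level is B3LYP-D3(BJ)/def2-SVP in the gas phase, the energies are given in electronic energy and a barrier is counted from the complex of the two partners, unless something else is named. I take the geometry's own level as my reference: the step has a barrier of 18.2 kcal/mol at B3LYP-D3(BJ)/def2-SVP in the gas phase, in electronic energy, above the complex of the two partners. Now the single points, one at a time. I begin with a barrier of 20.0 kcal/mol at B3LYP/def2-SVP//B3LYP-D3(BJ)/def2-SVP in the gas phase, in electronic energy, above the complex of the two partners. Next I write down a barrier of 16.0 kcal/mol at PBE0-D3(BJ)/def2-SVP//B3LYP-D3(BJ)/def2-SVP in the gas phase, in electronic energy, above the complex of the two partners. The last level, with its own basis set, brings a barrier of 18.8 kcal/mol at ωB97M-V/def2-TZVP//B3LYP-D3(BJ)/def2-SVP in the gas phase, in electronic energy, above the complex of the two partners.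

Now I go to the other end of the path. My reference level has a -37.6 kcal/mol reaction energy at B3LYP-D3(BJ)/def2-SVP in the gas phase, in electronic energy, between the minima at the two ends of the path. The same order of levels again, beginning with a -36.6 kcal/mol reaction energy at B3LYP/def2-SVP//B3LYP-D3(BJ)/def2-SVP in the gas phase, in electronic energy, between the minima at the two ends of the path. Then I note a -45.9 kcal/mol reaction energy at PBE0-D3(BJ)/def2-SVP//B3LYP-D3(BJ)/def2-SVP in the gas phase, in electronic energy, between the minima at the two ends of the path. I close this list with a -43.8 kcal/mol reaction energy at ωB97M-V/def2-TZVP//B3LYP-D3(BJ)/def2-SVP in the gas phase, in electronic energy, between the minima at the two ends of the path.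

One job is left. I set each barrier beside the reference, in the same order. From B3LYP-D3(BJ)/def2-SVP to B3LYP/def2-SVP//B3LYP-D3(BJ)/def2-SVP the barrier, counted from the complex of the two partners, rises by 1.8 kcal/mol; both barriers are in electronic energy in the gas phase. From B3LYP-D3(BJ)/def2-SVP to PBE0-D3(BJ)/def2-SVP//B3LYP-D3(BJ)/def2-SVP the barrier, counted from the complex of the two partners, falls by 2.2 kcal/mol; both barriers are in electronic energy in the gas phase. From B3LYP-D3(BJ)/def2-SVP to ωB97M-V/def2-TZVP//B3LYP-D3(BJ)/def2-SVP the barrier, counted from the complex of the two partners, moves by 0.6 kcal/mol: the two values count as about the same; both barriers are in electronic energy in the gas phase.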